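`CC[N+:8](=[CH2:7])[O-:5].C[C:3]#[CH:6]`

Five atoms make up the ring in which the bonds change: C7, N8 and O5 from one partner, C3 and C6 from the other. The reaction as drawn is `CC[N+:8](=[CH2:7])[O-:5].C[C:3]#[CH:6]>>CC[N:8]1[CH2:7][C:3](C)=[CH:6][O:5]1`. As drawn, from left to right, this step is a 1,3-dipolar cycloaddition of a nitrone to an alkyne.

What does each partner bring? In the nitrone `CC[N+:8](=[CH2:7])[O-:5]`, N8 carries the ethyl group and the formal positive charge. C7 is a methylene end joined to N8 by a double bond, and O5 is joined to N8 by a single bond and carries the formal negative charge. In the alkyne `C[C:3]#[CH:6]`, C3 carries the methyl group, C6 carries a hydrogen, and a triple bond joins these two carbons.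

Which bonds have to change? Two bonds form: C7-C3 and O5-C6. In the drawn product `CC[N:8]1[CH2:7][C:3](C)=[CH:6][O:5]1`, going round the ring, N8 is bonded to C7, C7 to C3, C3 to C6, C6 to O5, and O5 back to N8. C7-N8 drops to a single bond. C3-C6 is drawn as a triple bond in the alkyne and as a double bond in the product. The methyl group stays on C3, the ethyl group stays on N8, and C6 keeps its hydrogen. As drawn, the product carries no formal charges on N8 or O5.

What follows is electronic energy at B3LYP-D3(BJ)/def2-SVP in the gas phase wherever nothing else is named, with each barrier counted from the complex of the two partners. By bond order is meant the Wiberg bond order in the IAO basis, by charge the IAO charge. Where along the path does the transition state lie? How high is the climb to it? At what point is each new bond half changed, and does the path run through one stage or several?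

Take the place of the transition state. The transition state comes at 38% of the stretch of the path in which the bonds change. Judged by how far the bond changes have come, the transition state is early. The atoms to look at there are the two pairs that must bond, C7 with C3 and O5 with C6. At 38% of the stretch of the path in which the bonds change the electronic energy at B3LYP-D3(BJ)/def2-SVP in the gas phase is 17.0 kcal/mol above the complex of the two partners, with C7-C3 at 2.19 Å (bond order 0.34), O5-C6 at 2.12 Å (0.32).

How high is the climb? It comes out as a barrier in electronic energy above the complex of the two partners at B3LYP-D3(BJ)/def2-SVP in the gas phase that comes to 17.0 kcal/mol. Right beside it stands a barrier in electronic energy above the complex of the two partners at ωB97M-V/def2-TZVP//B3LYP-D3(BJ)/def2-SVP in the gas phase that comes to 20.1 kcal/mol.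

Now the two new bonds, each on its own. Where does each reach its midpoint? C7-C3 is half changed at 49% of the stretch of the path in which the bonds change. For the other pair of atoms, O5-C6 is half changed at 55% of that stretch.

How many stages does the path have? The path has a single stage.

The final look at the two pairs of atoms comes near the close of the stretch, with the same two distances in view. At 98% of the stretch of the path in which the bonds change the electronic energy at B3LYP-D3(BJ)/def2-SVP in the gas phase is 33.3 kcal/mol below the complex of the two partners, with C7-C3 at 1.55 Å (bond order 0.96), O5-C6 at 1.47 Å (0.98). At 98% of that stretch the path is not yet at its end: the energy there lies 8.9 kcal/mol above the minimum at the product end of the path. The calculation finds a reaction energy in electronic energy between the minima at the two ends of the path at B3LYP-D3(BJ)/def2-SVP in the gas phase that comes to -42.2 kcal/mol.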